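In the step `COC(=O)[N-:7][N+:8](C)=[CH2:9].COC[CH:2]=[CH2:3]>>COC[C@@H:2]1[N:7](C(=O)OC)[N:8](C)[CH2:9][CH2:3]1`, two new bonds have to be made, C9-C3 and N7-C2. In `[CH2:9]=[N+:8](C)[N-:7]C(=O)OC`, N7 carries the formal negative charge and bears the methoxycarbonyl group, while N8 carries the formal positive charge, bears a methyl group and is double-bonded to the methylene end C9. In `[CH2:3]=[CH:2]COC`, the double bond joins C2, which bears the methoxymethyl group, to the terminal carbon C3. C9 of one partner meets C3 of the other and N7 meets C2, so a ring closes. C9-N8 drops to a single bond, and C3-C2 drops to a single bond. The product `COC[C@H]1CCN(C)N1C(=O)OC` is a five-membered ring of two adjacent nitrogen atoms and three carbon atoms, and it carries no formal charge. The step drawn here, read from left to right, is a 1,3-dipolar cycloaddition of an azomethine imine to an alkene. The transition state of the step has the exo shape. How high does this saddle point stand above the two separated molecules? Does one number describe that height, or does the number depend on the kind of energy quoted?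

For the account that follows, here the level is ωB97M-V/def2-TZVP//B3LYP-D3(BJ)/def2-SVP in the gas phase, energies are told in electronic energy and a barrier is measured from the separated molecules, save where something else is named. The calculation finds a barrier that comes to 4.5 kcal/mol above the separated molecules, in electronic energy at ωB97M-V/def2-TZVP//B3LYP-D3(BJ)/def2-SVP in the gas phase. This bare electronic energy is where the series begins. Zero-point energy is the vibrational energy that a molecule keeps even in its lowest vibrational state. Once this term is counted for the molecules and the saddle point, the step has a barrier that comes to 6.2 kcal/mol above the separated molecules, in electronic energy with zero-point energy at ωB97M-V/def2-TZVP//B3LYP-D3(BJ)/def2-SVP in the gas phase. Enthalpy is the next kind of energy on the way, and for it the step shows a barrier that comes to 5.7 kcal/mol above the separated molecules, in enthalpy at ωB97M-V/def2-TZVP//B3LYP-D3(BJ)/def2-SVP in the gas phase. What becomes of the height in free energy? With every vibrational mode treated harmonically, the step has a barrier that comes to 19.4 kcal/mol above the separated molecules, in free energy (harmonic, 1 atm) at ωB97M-V/def2-TZVP//B3LYP-D3(BJ)/def2-SVP in the gas phase. The treatment of the low modes is the next choice, and the scheme after Grimme yields a barrier that comes to 19.8 kcal/mol above the separated molecules, in free energy (low modes after Grimme, 1 atm) at ωB97M-V/def2-TZVP//B3LYP-D3(BJ)/def2-SVP in the gas phase. The standard state remains to be changed. With harmonic modes, the new standard state yields a barrier that comes to 17.5 kcal/mol above the separated molecules, in free energy (harmonic, 1 M) at ωB97M-V/def2-TZVP//B3LYP-D3(BJ)/def2-SVP in the gas phase. With the low modes after Grimme, the computed step has a barrier that comes to 17.9 kcal/mol above the separated molecules, in free energy (low modes after Grimme, 1 M) at ωB97M-V/def2-TZVP//B3LYP-D3(BJ)/def2-SVP in the gas phase.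

Where does the step lead? The step has a -45.3 kcal/mol reaction energy between the minima at the two ends of the path, in electronic energy at ωB97M-V/def2-TZVP//B3LYP-D3(BJ)/def2-SVP in the gas phase. The path shows a -41.7 kcal/mol reaction energy between the minima at the two ends of the path, in electronic energy at B3LYP-D3(BJ)/def2-SVP in the gas phase.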